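`C/[N:4]=[N+:8](\C)[N-:2]c1ccccc1F.C[C:1]#[CH:3]>>C[N:4]1[N:8](C)[N:2](c2ccccc2F)[CH:3]=[C:1]1C`

`C/[N:4]=[N+:8](\C)[N-:2]c1ccccc1.C[C:1]#[CH:3]>>C[N:4]1[N:8](C)[N:2](c2ccccc2)[CH:3]=[C:1]1C`

The pair shown is made of two reactions of a single class: from left to right as drawn, a 1,3-dipolar cycloaddition of an azimine to an alkyne each time.

Both reactions share one left-hand partner, propyne, whose terminal carbon C3 carries a hydrogen atom and whose internal carbon C1 carries a methyl group. Both also share the azimine chain of N4, N8 and N2, with a methyl group on N4 and another on N8. On the left-hand side of the 2-fluorophenyl member and of the phenyl member stand two separate molecules, the azimine and propyne; on the right-hand side of each stands one molecule, a five-membered ring of N4, N8, N2, C3 and C1. Two bonds are new on the right: N4-C1 forms and N2-C3 forms, each joining an end of the nitrogen chain to a carbon of the alkyne. N4-N8, drawn double on the left, drops to a single bond. C1-C3, drawn triple on the left, is a double bond in the ring. The formal positive charge on N8 and the formal negative charge on N2 are gone from the right-hand side. The changed group is the aryl group on N2: a 2-fluorophenyl group in the 2-fluorophenyl member, a phenyl group in the phenyl member. On both sides of each reaction it stands directly on N2, an atom with a new bond. The fluorine atom lies further off, three bonds from N2, on the ring carbon next to the one bonded to N2; the phenyl member has a hydrogen atom there.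

One definition serves both members: right-hand side less left-hand side, taken between the separate, relaxed molecules of the two sides; lower means more negative or less positive, and a lower member is named only where the two differ by more than 1.0 kcal/mol; structures are not part of the comparison: reactants and products are the gas-phase ones in both media; what is compared throughout is the electronic reaction energy at B3LYP-D3(BJ)/def2-SVP.

For the reaction energy in the gas phase the calculation returns -56.0 kcal/mol for the 2-fluorophenyl member and -65.6 kcal/mol for the phenyl member; the two differ by 9.6 kcal/mol, with the phenyl member the lower.

In a conductor-like polarizable continuum model of toluene, -52.6 kcal/mol is computed as the reaction energy of the 2-fluorophenyl member, -61.0 kcal/mol as that of the phenyl member; the difference comes to 8.4 kcal/mol, and the lower value belongs to the phenyl member.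

The difference, the phenyl member's reaction energy less the 2-fluorophenyl member's, is itself a reaction energy: that of a formal exchange, the phenyl member's reaction run forwards and the 2-fluorophenyl member's run backwards.

Between the gas phase and the conductor-like model of toluene the shifts in reaction energy are +3.4 kcal/mol for the 2-fluorophenyl member, +4.6 kcal/mol for the phenyl member; the difference was -9.6 kcal/mol and becomes -8.4 kcal/mol: a change of 1.2 kcal/mol.

In this class, where 570 pairs of 377 reactions are counted, one reaction energy shifts by 3.7 kcal/mol and a pair's difference by 0.8 kcal/mol (median sizes); in eight pairs out of ten the difference changes by 1.7 kcal/mol at most; for the 447 pairs that can be ranked in the gas phase, the ranking in the conductor-like model of toluene is the same in 423, reversed in none and too close to call in 24; this pair is part of that count.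

On a further pair from this class, take the difference in the conductor-like model of toluene to be its value in the gas phase: within 1.7 kcal/mol of that value eight times out of ten; of the 447 ranked pairs the ranking survives in 423; for a single reaction energy the median shift is 3.7 kcal/mol, two times the difference's 0.8 kcal/mol or more; agreement between the two settings is counted; the accuracy of the continuum model is a separate matter.

For this pair the rule is off by 1.2 kcal/mol, a miss within the 1.7 kcal/mol that covers eight pairs in ten; the ranking is the same both times: the phenyl member lies lower in the gas phase and in the conductor-like model of toluene.

How often such an estimate holds was counted on some computed cases of the class; for further cases it may hold less often.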